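Two bonds have to be made in `C=C/[CH:6]=[N+:3](/C)[CH2-:1].C[Se][CH:4]=[CH2:8]>>C=C[C@@H:6]1[N:3](C)[CH2:1][C@@H:4]([Se]C)[CH2:8]1`: C6-C8 and C1-C4. Nothing drawn there has to break outright. C6-N3 drops to a single bond, and C8-C4 drops to a single bond.

The step drawn here, read from left to right, is a 1,3-dipolar cycloaddition of an azomethine ylide to an alkene.

Let's read the partners, atom by atom. In `C=C/[CH:6]=[N+:3](/C)[CH2-:1]` you have N3 with a positive formal charge and a methyl group. On one side of it sits C1, a methylene end with a negative formal charge; on the other sits C6, which carries a vinyl group. In `C[Se][CH:4]=[CH2:8]`, C4 carries the selenium atom with its methyl group, and C8 is the bare methylene end of the double bond.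

Which carbon meets which? C1 joins C4, and C6 joins C8. Now look at the product, `C=C[C@@H:6]1[N:3](C)[CH2:1][C@@H:4]([Se]C)[CH2:8]1`. It holds a ring of five atoms. Walk round it and you pass N3, C1, C4, C8, C6 and come back to N3. The vinyl group stays on C6, the selenium atom stays on C4, and the methyl group stays on N3. At the transition state the reacting atoms form a ring of five, and in the calculation it is endo.

That leaves some things open for us. Where along the path does the transition state lie? How high is it? And do the two new bonds change together, or one after the other?

Two conventions come along for the walk. Unless something else is named, an energy here is an electronic energy at B3LYP-D3(BJ)/def2-SVP in the gas phase, and a barrier is counted from the complex of the two partners. Bond orders are Wiberg bond orders in the IAO basis and charges are IAO charges.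

Now set off from the reactant end. What is there to look at in the molecule? The two gaps between the carbons that have to join: at 4% of the stretch of the path in which the bonds change the electronic energy at B3LYP-D3(BJ)/def2-SVP in the gas phase is 1.2 kcal/mol above the complex of the two partners, with C6-C8 at 2.72 Å (bond order 0.11), C1-C4 at 2.69 Å (0.11).

Keep walking, and ask where the top is. The transition state lies at 32% of the stretch of the path in which the bonds change. What does the climb cost you? It comes out as a barrier of 3.2 kcal/mol in electronic energy above the complex of the two partners at B3LYP-D3(BJ)/def2-SVP in the gas phase. Beside it stands a barrier of 3.6 kcal/mol in electronic energy above the complex of the two partners at ωB97M-V/def2-TZVP//B3LYP-D3(BJ)/def2-SVP in the gas phase. And how far have the bond changes come at that top? Judged by how far the bond changes have come, the transition state is early.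

Now turn to the two new bonds and compare them. At the top, how do they stand against each other? At the transition state, C1-C4 and C6-C8 are about equally far along. And over the whole stretch? Take each bond in turn: C6-C8 reaches half of its change at 54% of the stretch of the path in which the bonds change, and C1-C4 reaches half of its change at 50% of that stretch. What about the shape of the change as a whole? Along the path the bonds change in one stage.

Now cross the top and look at the same two carbon pairs once more: at 97% of the stretch of the path in which the bonds change the electronic energy at B3LYP-D3(BJ)/def2-SVP in the gas phase is 37.9 kcal/mol below the complex of the two partners, with C6-C8 at 1.74 Å (bond order 0.89), C1-C4 at 1.66 Å (0.93). The point at 97% of that stretch is not the path's end: its energy stands 10.1 kcal/mol above the minimum at the product end of the path. The step has a -48.0 kcal/mol reaction energy in electronic energy between the minima at the two ends of the path at B3LYP-D3(BJ)/def2-SVP in the gas phase. On the same geometries the more reliable ωB97M-V/def2-TZVP gives this step a reaction energy of -58.3 kcal/mol.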